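We start at the reactant end of the path, with two molecules on the whiteboard and every bond as drawn. Let us write the whole step out: `[CH2:3]=[O+:6][O-:2].FC(F)(F)C1([OH:4])CCCC1>>FC(F)(F)C1([O:4][CH2:3][O:6][OH:2])CCCC1`. The step drawn here, read from left to right, is an addition of the O-H bond of a single water or alcohol molecule across a carbonyl oxide, computed in the gas phase.

Take the smaller molecule, `[CH2:3]=[O+:6][O-:2]`. C3 is a methylene carbon with a double bond to O6, O6 carries the formal positive charge, and O2, bonded to O6, carries the formal negative charge. Now the alcohol, `[OH:4]C1(C(F)(F)F)CCCC1`. It has a five-membered carbon ring, and one ring carbon bears both a hydroxyl group and the trifluoromethyl group. The hydroxyl oxygen is O4, and its hydrogen is H4.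

Now we read across the arrow. C3-O4 forms, O2-H4 forms and O4-H4 breaks. C3-O6 drops to a single bond. On the right-hand side we can trace a chain from O4 through C3 and O6 to O2, and the former H4 is now bonded to O2. The ring and the trifluoromethyl group are drawn alike on both sides.

That gives us the changes as drawn, and the path itself is still ours to follow. For that we need energies and bond orders. What follows is electronic energy at B3LYP-D3(BJ)/def2-SVP in the gas phase, with each barrier counted from the complex of the two partners, wherever nothing else is named. The charges are IAO charges and the bond orders are of Wiberg's kind, in the IAO basis.

Where along the path does the transition state lie? 27% of the stretch of the path in which the bonds change lies before the transition state. How high does the path climb there? The calculation gives a barrier that comes to 7.2 kcal/mol above the complex of the two partners, in electronic energy at B3LYP-D3(BJ)/def2-SVP in the gas phase. Beside it we set a barrier that comes to 7.2 kcal/mol above the complex of the two partners, in electronic energy at ωB97M-V/def2-TZVP//B3LYP-D3(BJ)/def2-SVP in the gas phase. Is that place on the path early or late? Early or late is judged here by the bond orders: on average the three forming and breaking bonds have come 22% of their way at the transition state (early under 40%, late over 60%), which makes it early; the place on the way, in per cent of the stretch, is a second measure.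

Now the hydrogen. Do O2-H4 and O4-H4 change together or one after the other? Along the path O2-H4 and O4-H4 change together. And which of these two bonds has come further at the transition state? O2-H4 and O4-H4 are about equally far along at the transition state.

We move on past the saddle point and look at H4 and its two oxygens, O2 and O4. 50% of the way along the stretch of the path in which the bonds change, the electronic energy at B3LYP-D3(BJ)/def2-SVP in the gas phase lies 4.6 kcal/mol below the complex of the two partners; C3-O4 measures 1.86 Å (bond order 0.65), O2-H4 measures 1.02 Å (0.68), O4-H4 measures 1.52 Å (0.20).

Then we turn to C3-O4, the bond from the methylene carbon to the alcohol oxygen. 99% of the way along that stretch, the energy lies at -31.0 kcal/mol; C3-O4 measures 1.43 Å (bond order 0.94), O2-H4 measures 0.98 Å (0.80), O4-H4 measures 1.88 Å (0.06).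

From the point at 99% of that stretch the energy has 4.1 kcal/mol yet to fall to the minimum at the product end of the path. The step has a reaction energy of -35.1 kcal/mol between the minima at the two ends of the path, in electronic energy at B3LYP-D3(BJ)/def2-SVP in the gas phase.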